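Look at the two molecules as drawn before you think about any energy. The first is `CC(=O)[C:1]#[N+:5][N-:3]C`. Its carbon C1 carries an acetyl group and is drawn with a triple bond to N5, which bears the formal positive charge. Next to N5 sits N3, with the formal negative charge and a methyl group. The second molecule is `CO[C:7]#[CH:8]`, an alkyne. What sits on its two carbons? C7 carries a methoxy group, and C8 carries only a hydrogen.

Now read the product, `CO[c:7]1[c:1](C(C)=O)[n:5][n:3](C)[cH:8]1`. It holds a ring of five atoms, and you can walk round it: C7, C1, N5, N3, C8 and back to C7. Which bonds are new? C1-C7 forms, and N3-C8 forms. Two bonds form, and no bond is lost outright. In the ring the acetyl group on C1 and the methoxy group on C7 stand on neighbouring carbons, while the methyl-bearing N3 is joined to the carbon that keeps its hydrogen.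

So much for the drawing. What is still open? How high is the saddle point of this step? How does that height depend on the level at which the energy is evaluated? What energy separates the two sides? You need a convention before any of this can be answered, and here it is: barriers are counted from the separated molecules; unless something else is named they are given in electronic energy, in the gas phase, at B3LYP-D3(BJ)/def2-SVP. The saddle point and the minima on both sides were optimised at that level, and every other level is a single point on those structures.

Start with the barriers, going through the levels by name. On its own structures the geometry's level yields a barrier of 5.5 kcal/mol in electronic energy above the separated molecules at B3LYP-D3(BJ)/def2-SVP in the gas phase. Next in the list you meet a barrier of 10.2 kcal/mol in electronic energy above the separated molecules at B3LYP/6-31G(d)//B3LYP-D3(BJ)/def2-SVP in the gas phase. Then comes a barrier of 7.5 kcal/mol in electronic energy above the separated molecules at M06-2X/6-31G(d)//B3LYP-D3(BJ)/def2-SVP in the gas phase. The fourth entry is a barrier of 8.0 kcal/mol in electronic energy above the separated molecules at PBE0-D3(BJ)/def2-TZVP//B3LYP-D3(BJ)/def2-SVP in the gas phase. The list closes with a barrier of 11.6 kcal/mol in electronic energy above the separated molecules at ωB97X-D/def2-TZVP//B3LYP-D3(BJ)/def2-SVP in the gas phase.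

And the energy between the two sides? The geometry's own level finds a reaction energy in electronic energy between the separate, relaxed molecules of the two sides at B3LYP-D3(BJ)/def2-SVP in the gas phase that comes to -115.3 kcal/mol. In the same order as above, you then have a reaction energy in electronic energy between the separate, relaxed molecules of the two sides at B3LYP/6-31G(d)//B3LYP-D3(BJ)/def2-SVP in the gas phase that comes to -109.4 kcal/mol. After it stands a reaction energy in electronic energy between the separate, relaxed molecules of the two sides at M06-2X/6-31G(d)//B3LYP-D3(BJ)/def2-SVP in the gas phase that comes to -121.3 kcal/mol. The two remaining levels give a reaction energy in electronic energy between the separate, relaxed molecules of the two sides at PBE0-D3(BJ)/def2-TZVP//B3LYP-D3(BJ)/def2-SVP in the gas phase that comes to -118.2 kcal/mol, and a reaction energy in electronic energy between the separate, relaxed molecules of the two sides at ωB97X-D/def2-TZVP//B3LYP-D3(BJ)/def2-SVP in the gas phase that comes to -115.0 kcal/mol.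

Now set each barrier against that of the geometry's own level, in the same order once again. Going from B3LYP-D3(BJ)/def2-SVP to B3LYP/6-31G(d)//B3LYP-D3(BJ)/def2-SVP, in electronic energy in the gas phase, raises the barrier, counted from the separated molecules, by 4.8 kcal/mol. Going from B3LYP-D3(BJ)/def2-SVP to M06-2X/6-31G(d)//B3LYP-D3(BJ)/def2-SVP, in electronic energy in the gas phase, raises the barrier, counted from the separated molecules, by 2.1 kcal/mol. Going from B3LYP-D3(BJ)/def2-SVP to PBE0-D3(BJ)/def2-TZVP//B3LYP-D3(BJ)/def2-SVP, in electronic energy in the gas phase, raises the barrier, counted from the separated molecules, by 2.5 kcal/mol. Going from B3LYP-D3(BJ)/def2-SVP to ωB97X-D/def2-TZVP//B3LYP-D3(BJ)/def2-SVP, in electronic energy in the gas phase, raises the barrier, counted from the separated molecules, by 6.1 kcal/mol.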